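How high is the barrier of this step, and what do I allow for on the next one of its class?

Start with what sits at the reacting atoms, in the reaction as drawn: `CNC(=O)/[CH:9]=[CH:5]\[O:4][CH2:6][CH:8]=[CH2:2]>>CNC(=O)[C@@H:9]([CH2:2][CH:8]=[CH2:6])[CH:5]=[O:4]`. The step drawn here, read from left to right, is a Claisen-type [3,3]-sigmatropic rearrangement of an allyl vinyl or allyl aryl ether, sulfide or amine.

The reactant is an open chain with an ether oxygen, O4, in its middle. On one side of O4 stands the vinyl part. C5 carries O4 and one hydrogen, and a double bond joins it to C9. C9 carries one hydrogen and the carbonyl carbon of a secondary amide group, whose nitrogen bears a methyl group and a hydrogen. The amide group and O4 are drawn cis across C9-C5. On the other side of O4 stands the allyl part. C6 is a methylene carbon bonded to O4 and to C8; C8 carries one hydrogen, and a double bond joins it to C2, a methylene end that carries hydrogens alone.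

The reacting atoms run in a chain: C9, C5, O4, C6, C8, C2. The amide group stands on one end of that chain, at C9. In the transition state the reacting atoms form a ring of six atoms, a chair.

Now the bonds. C9-C2 forms, and it is the new bond between the two ends of the chain. O4-C6 breaks. C5-O4 rises to a double bond, and C6-C8 rises to a double bond. C9-C5 drops to a single bond, and C8-C2 drops to a single bond.

The product is an open chain again. O4 is now the oxygen of an aldehyde group at C5, and C9 is a stereocentre bearing that aldehyde group, the amide group, one hydrogen and, through C2, an allyl chain with C6 as its new methylene end.

Geometries from B3LYP-D3(BJ)/def2-SVP; on them electronic energies in the gas phase, barriers from the reactant at its lowest located minimum. The barrier of this step: 22.8 kcal/mol at B3LYP-D3(BJ)/def2-SVP; 28.5 kcal/mol at ωB97M-V/def2-TZVP; the move, +5.7 kcal/mol. Over 2,091 steps of the class, computed alike, that change has a median of +6.1 kcal/mol; its middle eight tenths run from +4.8 kcal/mol to +7.6 kcal/mol: this step lies inside that span. What to allow for on a next step of this class computed alike: 1.5 kcal/mol around the barrier at B3LYP-D3(BJ)/def2-SVP with the class's median added, as in eight of ten or more of these steps. On this step itself 22.8 kcal/mol with the median added gives 28.9 kcal/mol, 0.4 kcal/mol from the 28.5 kcal/mol at ωB97M-V/def2-TZVP: within that allowance.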